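Groups on the reacting atoms, as drawn: that is where these notes start. The three-nitrogen partner is `CC(=O)[N-:1]/[N+:8](C)=[N:4]/C`. Its chain runs N1, N8, N4. N1 is an end nitrogen, has the acetyl group on it and carries the formal minus charge. N8 is the middle nitrogen, with one methyl group and the formal plus charge. N4 is the other end nitrogen, with a methyl group of its own and a double bond to N8. The two ends of the chain therefore differ: a carbonyl group sits directly on one, a plain methyl group on the other.

The other partner is `COC(=O)[CH:6]=[CH2:3]`, methyl acrylate. C6 is the alkene carbon that bears the ester group and one hydrogen. C3 is the methylene end, with two hydrogens and no other group. The ester carbonyl carbon is a neighbour of C6 and has no bond on the list of changes.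

The whole step as drawn: `CC(=O)[N-:1]/[N+:8](C)=[N:4]/C.COC(=O)[CH:6]=[CH2:3]>>COC(=O)[C@H:6]1[N:4](C)[N:8](C)[N:1](C(C)=O)[CH2:3]1`.

The step drawn here, read from left to right, is a 1,3-dipolar cycloaddition of an azimine to an alkene.

Now the account of the bonds. Two bonds form. N4-C6 joins the methyl-bearing end nitrogen to the ester-bearing carbon. N1-C3 joins the acetyl-bearing nitrogen to the methylene end. N4-N8 drops to a single bond, and C6-C3 drops to a single bond. The formal charges on N1 and N8 are gone in the drawn product, which is neutral at every atom.

The product, `COC(=O)[C@@H:6]1[CH2:3][N:1](C(C)=O)[N:8](C)[N:4]1C`, holds a five-membered ring. Going round it, the atoms are C6, N4, N8, N1, C3, and back to C6: three nitrogens in a row and two carbons. All the groups stay where they were. The ester group is on C6, methyl groups are on N4 and N8, and the acetyl group is on N1. C3 stands between the ester-bearing C6 and the acetyl-bearing N1. C6 is drawn with a defined configuration.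

The saddle point on this path is the exo one, with the ester carbonyl group s-trans to the C6-C3 double bond. From it the path runs down to both ends. How far have N4-C6 and N1-C3 come at that point?

A bond's progress is the share made of its change in Wiberg bond order from end to end of the path; the energies, electronic, in the gas phase, at B3LYP-D3(BJ)/def2-SVP, count from the complex of the two partners. The step has a barrier of 11.4 kcal/mol and a reaction energy of -23.1 kcal/mol. At the saddle point N4-C6 measures 2.19 Å (bond order 0.34) and N1-C3 measures 2.02 Å (bond order 0.45). On the mean the two forming bonds have come 40% of their way at the saddle point; the 45 steps of its class computed alike show a median of 39%, eight of ten between 35% and 41%: this step lies at the upper edge of that span. Cut in two at their median reaction energy, -26.9 kcal/mol, these steps part so: the more downhill half has its saddle points at a median of 38%, the other half at 40%: in this class the bonds have come less far at the saddle points of the more downhill steps; this step is of the less downhill half. The 87 classes computed alike, cut in three by their median reaction energies: in the most downhill third (-107.9 kcal/mol to -31.5 kcal/mol) the classes' saddle points lie at a median of 27%, in the middle third at 39%, in the third at the uphill end (-9.5 kcal/mol to +39.7 kcal/mol) at 51%; this step's class, at -26.9 kcal/mol, is of the middle third; for related steps textbooks know this direction, the more downhill the earlier the saddle point, as the Hammond postulate.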